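Study notes on one step, forecast before numbers. The forecaster's first thought on seeing the structures went to the linear dipole, which would offer a carbon end and a nitrogen end to the alkyne.

The step as drawn: `COC(=O)[C:1]#[N+:7][N-:9]C.C[C:2]#[C:8]C1OCCO1>>COC(=O)[c:1]1[n:7][n:9](C)[c:8](C2OCCO2)[c:2]1C`.

The step drawn here, read from left to right, is a 1,3-dipolar cycloaddition of a nitrile imine to an alkyne.

Partner A is `C[N-:9][N+:7]#[C:1]C(=O)OC`, which bears C1, N7 and N9, and partner B is `C[C:2]#[C:8]C1OCCO1`, which bears C2 and C8.

Reading the drawing: two bonds form, C1-C2 and N9-C8. C1 bears the ester group and N9 a methyl group. C2 bears a methyl group and C8 the five-membered acetal ring. In the product, N7 sits between C1 and N9 in a new five-membered ring.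

The forecaster reasoned that the ester group on C1 would pull electron density from the dipole and lower its empty orbital. It expected the methyl on C2 and the acetal carbon on C8 to make the alkyne a mild donor. The main interaction should then run from the filled orbital of the alkyne into the empty orbital of the dipole, with the largest coefficient on C1. The forecaster concluded that C1-C2 should be noticeably shorter than N9-C8 at the transition state. It reasoned that N9-C8 should trail because the nitrogen end would be the weaker electrophile. The forecaster expected the ring closure to be strongly exothermic, so the transition state should be early, with both forming bonds still long. The forecaster judged the nitrile imine with its ester to be a reactive dipole. It expected the internal alkyne with its acetal group to raise the barrier somewhat over a terminal alkyne. It guessed one figure for the barrier and one length for each forming bond.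

Now the calculation. The level is ωB97M-V/def2-TZVP//B3LYP-D3(BJ)/def2-SVP in the gas phase, the energies are given in electronic energy and a barrier is counted from the complex of the two partners, unless something else is named.

Energy next, starting from the two ends of the path: the calculation has a reaction energy of -109.7 kcal/mol at ωB97M-V/def2-TZVP//B3LYP-D3(BJ)/def2-SVP in the gas phase, in electronic energy, between the minima at the two ends of the path.

Then the barrier, with two checks to begin. At B3LYP-D3(BJ)/def2-SVP, in electronic energy, the SMD (solvation model based on density) continuum model of toluene in place of the gas phase moves the barrier, counted from the complex of the two partners, by 0.7 kcal/mol: the two values count as about the same. At B3LYP-D3(BJ)/def2-SVP, in electronic energy, the SMD (solvation model based on density) continuum model of acetonitrile in place of the gas phase raises the barrier, counted from the complex of the two partners, by 1.3 kcal/mol.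

Back to the isolated pair and the spread over methods. On the geometries optimised at B3LYP-D3(BJ)/def2-SVP, the saddle point's and those of the minima on both sides, the barrier in electronic energy above the complex of the two partners in the gas phase comes to 11.3 kcal/mol at B3LYP-D3(BJ)/def2-SVP, 12.0 kcal/mol at B3LYP-D3(BJ)/def2-TZVP, 11.2 kcal/mol at PBE0-D3(BJ)/def2-TZVP, 13.5 kcal/mol at ωB97X-D/def2-SVP and 12.7 kcal/mol at ωB97M-V/def2-TZVP. The blind forecast of 12.0 kcal/mol for the barrier in electronic energy above the complex of the two partners at ωB97M-V/def2-TZVP//B3LYP-D3(BJ)/def2-SVP in the gas phase came out 0.7 kcal/mol too low, which counts as a hit.

On to the geometry of the saddle point, one new bond at a time. The path ends with a C1-C2 distance of 1.43 Å at the product end of the path, and the optimised transition state has a C1-C2 distance of 2.34 Å at the transition state. The forecast of 2.20 Å for C1-C2 came out 0.14 Å too short, which counts as a hit.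

The other new bond ends with an N9-C8 distance of 1.37 Å at the product end of the path, and the same optimised structure has an N9-C8 distance of 2.42 Å at the transition state. The forecast of 2.45 Å for N9-C8 came out 0.03 Å too long, which counts as a hit.

How far has the step come at that point? Charges are IAO charges and bond orders are Wiberg bond orders in the IAO basis, at B3LYP-D3(BJ)/def2-SVP. The new bonds carry C1-C2 with a bond order of 0.22 at the transition state and N9-C8 with a bond order of 0.17. Of the bonds already in place, the same structure has N7-N9 with a bond order of 1.55, C1-N7 with a bond order of 1.97 and C2-C8 with a bond order of 2.56. C1-C2 stands at 17% of its change in bond order, and N9-C8 stands at 14% of its change in bond order. The two forming bonds have made 16% of their change in bond order on average. The blind forecast that the transition state would be early holds: this is an early transition state.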